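`CC(=O)[C@H:5]1[CH:6]=[C:8](C(F)(F)F)[O:2]1>>CC(=O)/[CH:5]=[CH:6]/[C:8](C(F)(F)F)=[O:2]`

`FC(F)(F)[C:8]1=[CH:6][C@@H:5](C2CC2)[O:2]1>>FC(F)(F)[C:8](/[CH:6]=[CH:5]/C1CC1)=[O:2]`

Each of the two reactions drawn here, read from left to right, is a four-electron ring opening of a 2H-oxete.

Common to both reactions is the core of the reactant: a four-membered ring of one oxygen atom and three carbon atoms, with one double bond inside the ring. O2 is bonded to C5 and to C8, and C6 links C5 to C8 through the C8-C6 double bond. C8 bears the trifluoromethyl group, C6 one hydrogen, and C5 one hydrogen and one further group. In each reaction the O2-C5 bond breaks and the ring opens; no new bond forms between atoms that were apart. In the same step, C8-C6 drops to a single bond, C6-C5 rises to a double bond, and O2-C8 rises to a double bond. The one group that is changed is the further group on C5: the acetyl member has an acetyl group there, bonded through its carbonyl carbon, and the cyclopropyl member a cyclopropyl group, bonded through one of its ring carbons. This group sits directly on an atom that loses a bond. Each product is an open-chain ketone with C8 as the carbonyl carbon, still bearing the trifluoromethyl group, and with C6-C5 as a trans double bond. The product of the acetyl member has a second carbonyl group on C5; that of the cyclopropyl member keeps the cyclopropyl ring on C5.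

One set of geometries, from the gas phase, serves both media; a gap is called only where it is larger than 1.0 kcal/mol; either member's barrier starts from the reactant at its lowest located minimum; the numbers compared are electronic energies at B3LYP-D3(BJ)/def2-SVP.

The acetyl member comes to a barrier of 25.5 kcal/mol in the gas phase, the cyclopropyl member to one of 17.5 kcal/mol, a gap of 8.0 kcal/mol with the cyclopropyl member as the lower.

In a conductor-like polarizable continuum model of toluene, the acetyl member has a barrier of 24.9 kcal/mol and the cyclopropyl member one of 16.0 kcal/mol; the cyclopropyl member's is the lower by 8.9 kcal/mol.

The change from the gas phase to the conductor-like model of toluene moves the acetyl member's barrier by -0.6 kcal/mol and the cyclopropyl member's by -1.5 kcal/mol; with its sign, as the cyclopropyl member's barrier less the acetyl member's, the gap reads -8.0 kcal/mol and then -8.9 kcal/mol: a move of 0.9 kcal/mol.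

With 368 pairs of 264 reactions of this class counted, a single barrier moves by a median of 1.0 kcal/mol, the gap of a pair by a median of 0.2 kcal/mol, signs left aside; eight of ten gaps keep within 0.5 kcal/mol; of the 296 pairs whose gap is called in the gas phase, the order is kept in the conductor-like model of toluene by 289, turned round by none and too close to call for 7; this pair is among those counted.

As for a further pair of this class, the gap in the conductor-like model of toluene is estimated as the gap in the gas phase, plus or minus 0.5 kcal/mol in eight cases of ten; the barriers themselves move at least twice as far: 1.0 kcal/mol in the median against 0.2 kcal/mol; the 0.5 kcal/mol comes from the spread of the gaps' moves and holds nothing of the error of the continuum model.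

This pair's gap moves by 0.9 kcal/mol, beyond the 0.5 kcal/mol that eight of ten keep; the pair's order holds: the cyclopropyl member has the lower barrier in the gas phase and in the conductor-like model of toluene.

How often such an estimate holds was counted on some computed cases of the class; for further cases it may hold less often.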